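Let's start with what the forecaster could see, and what it could not. It had the structures, the bonds that change, the level and the medium; it had no number of the calculation. Here is the step, so that you can look at it yourself: `CCC[CH2:4][OH:5].FC(F)(F)[C:8](c1ccco1)=[O:3]>>CCC[CH:4]=[O:5].FC(F)(F)[C@H:8](c1ccco1)[OH:3]`. As drawn, from left to right, this step is an uncatalysed transfer of two hydrogens from an alcohol to a carbonyl group. Partner A is `CCC[CH2:4][OH:5]`, which bears H4, C4, O5 and H5, and partner B is `[O:3]=[C:8](c1ccco1)C(F)(F)F`, which bears O3 and C8.

Read the drawing with me. What changes? H4 moves from C4 to C8, and H5 moves from O5 to O3. So two bonds break, H4-C4 and O5-H5, and two form, H4-C8 and H5-O3. C4-O5 rises to a double bond, and C8-O3 drops to a single bond. C8 carries the trifluoromethyl group and the furan ring, and C4 carries the propyl chain.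

What would you say from that alone? The forecaster reasoned that the two transfers were coupled through one cyclic arrangement of C4, H4, C8, O3, H5 and O5. It argued that the trifluoromethyl group would make C8 strongly electrophilic, and that the furan ring would donate only weakly. It judged the alcohol an average source of hydride. The forecaster reasoned that the missing metal or acid should count against the step, and it guessed a barrier from these two sides. The forecaster judged the arrival of H4 on C8 to be the main event, and it expected H5 to follow the growing acidity of O5. It expected H5 to stand midway between the two oxygens, perhaps marginally closer to O5. It guessed a length for O5-H5 and one for H5-O3. The forecaster reasoned that the exchange should be mildly downhill, and it expected a central saddle point.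

Now the calculation. The path runs in one stage, and its saddle point has a single imaginary frequency of 1448i cm-1. To keep the energies straight, unless the sentence names something else, read every energy as electronic energy at ωB97M-V/def2-TZVP on geometries from B3LYP-D3(BJ)/def2-SVP in the gas phase and every barrier as measured from the separated molecules. What does it take to bring the two partners to that saddle point? The 45.8 kcal/mol of electronic energy to distort partner A, the 15.8 kcal/mol of electronic energy to distort partner B and the electronic interaction energy of -45.0 kcal/mol between them add up to the barrier of 16.6 kcal/mol in electronic energy above the separated molecules at B3LYP-D3(BJ)/def2-SVP in the gas phase. The figure to remember is a barrier that comes to 24.8 kcal/mol in electronic energy above the separated molecules at ωB97M-V/def2-TZVP//B3LYP-D3(BJ)/def2-SVP in the gas phase. The blind forecast of 32.0 kcal/mol for the barrier in electronic energy above the separated molecules at ωB97M-V/def2-TZVP//B3LYP-D3(BJ)/def2-SVP in the gas phase lies 7.2 kcal/mol over the calculated value. For the whole exchange, the calculation has a reaction energy that comes to -4.4 kcal/mol in electronic energy between the separate, relaxed molecules of the two sides at ωB97M-V/def2-TZVP//B3LYP-D3(BJ)/def2-SVP in the gas phase.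

Now look at H5. The path opens with O5-H5 at 0.97 Å at the reactant end of the path, and the optimised structure has O5-H5 at 1.16 Å at the transition state. The forecast of 1.20 Å for O5-H5 is 0.04 Å longer than the calculated value and counts as a hit. Toward O3, the same structure has H5-O3 at 1.22 Å. The forecast of 1.22 Å for H5-O3 is exactly the calculated value and counts as a hit. And H4? Its two contacts are H4-C4 at 1.35 Å and H4-C8 at 1.34 Å.

How far have the bonds come? The bond orders are of Wiberg's kind, in the IAO basis and the charges are IAO charges, at B3LYP-D3(BJ)/def2-SVP. The bond order of H4-C4 at the transition state, 0.45, and that of O5-H5, 0.47, are about the same, and the bond order of H5-O3 at the transition state, 0.40, is smaller than that of H4-C8, 0.46. The two carbon-oxygen bonds show C4-O5 with a bond order of 1.30 at the transition state and C8-O3 with a bond order of 1.29. How much charge has moved by then? Partner A has given up 0.27 e of charge at the transition state, and partner B has taken up 0.27 e of charge at the transition state. Now put the four drawn bonds on one scale: the four forming and breaking bonds have made 51% of their change in bond order on average at the transition state. H4-C8, H5-O3, H4-C4 and O5-H5 are about equally far along at the transition state. The blind forecast that the transition state would be central holds: the transition state is central.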